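Question: how high is the barrier for the ring closure `COC(=O)C[N+:7](=[CH2:4])[O-:6].C/[CH:1]=[CH:3]/C=O>>COC(=O)C[N:7]1[CH2:4][C@@H:1](C)[C@H:3](C=O)[O:6]1`, how long are the two new bonds at the transition state, and where on the path does that transition state lie?

On seeing the structures, the forecaster thought of a cycloaddition in which both new bonds would form in one event. The forecaster reasoned that the aldehyde would leave the alkene short of electrons. It reasoned that a filled orbital of the three-atom unit would therefore feed the empty orbital of the alkene, and that this empty orbital should weigh most on the carbon that bears the methyl group. The forecaster mistook the carbon end of the three-atom unit for the better nucleophile, which in a nitrone such as this is the oxygen end, and so it expected the carbon-carbon contact to be the shorter one. The oxygen end was expected to trail and to stay at a greater distance. The forecaster argued that the ester group would dampen the nucleophile and that this should make the climb somewhat harder. It reasoned that the methyl group would push the climb up as well and should stretch the carbon-carbon contact. The forecaster judged that the alkene would be neither weakly nor strongly activated, and it expected a middling climb. The forecaster assumed that the energy release would be limited, and it pictured a transition state of central character.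

Now the structures as drawn. To fix the names, partner A is `[CH2:4]=[N+:7]([O-:6])CC(=O)OC`, which bears C4, O6 and N7, and partner B is `C/[CH:1]=[CH:3]/C=O`, which bears C1 and C3. C4-C1 forms and O6-C3 forms, and the product holds a ring of five atoms made of N7, C4, C1, C3 and O6. C4-N7 drops to a single bond, and C1-C3 drops to a single bond. At the saddle point the reacting atoms form a ring of five atoms, in the exo arrangement, with the aldehyde carbonyl group s-cis to the reacting C1-C3 double bond.

Geometry comes next. The optimised saddle point has C4-C1 measuring 1.99 Å at the transition state. On this carbon-carbon distance, the forecast of 2.18 Å for C4-C1 came out 0.19 Å too long. The oxygen end is the other contact, and there the structure shows O6-C3 measuring 2.35 Å. The forecast of 2.42 Å for O6-C3 came out 0.07 Å too long, which counts as a hit. The motion across the saddle point belongs to a single imaginary frequency of 461i cm-1, and in it C4-C1 makes up 92% of the stretching of the two forming bonds in the imaginary mode.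

Then the height of the climb. As a convention, energies are given in electronic energy at ωB97M-V/def2-TZVP//B3LYP-D3(BJ)/def2-SVP in the gas phase, unless something else is named, and a barrier is counted from the complex of the two partners. Split into parts, the 14.2 kcal/mol of electronic energy to distort partner A, the 11.4 kcal/mol of electronic energy to distort partner B and the electronic interaction energy of -22.7 kcal/mol between them add up to the barrier of 2.9 kcal/mol in electronic energy above the separated molecules at B3LYP-D3(BJ)/def2-SVP in the gas phase. Counted from the complex, the calculation gives a 15.1 kcal/mol barrier in electronic energy above the complex of the two partners at ωB97M-V/def2-TZVP//B3LYP-D3(BJ)/def2-SVP in the gas phase. For that quantity, the blind forecast of 14.0 kcal/mol for the barrier in electronic energy above the complex of the two partners at ωB97M-V/def2-TZVP//B3LYP-D3(BJ)/def2-SVP in the gas phase came out 1.1 kcal/mol too low, which counts as a hit. Beyond the saddle point the path ends with a reaction energy in electronic energy between the minima at the two ends of the path at ωB97M-V/def2-TZVP//B3LYP-D3(BJ)/def2-SVP in the gas phase that comes to -25.6 kcal/mol.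

What remains is the place of the transition state on the path. A word on terms: by bond order is meant the Wiberg bond order in the IAO basis, by charge the IAO charge, at B3LYP-D3(BJ)/def2-SVP. Bond by bond, C4-C1 has made 50% of its change in bond order at the transition state, while O6-C3 has made 26% of its change in bond order. Over both, the two forming bonds have made 38% of their change in bond order on average. Regarding its position, the blind forecast that the transition state would be central does not hold: the transition state is early.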